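What is the barrier of the step `CCC[C:1](=[O:2])[N:9](C)[Si:6](C)(C)C>>CCC/[C:1]([O:2][Si:6](C)(C)C)=[N:9]\C`, given that one saddle point can be quoted as several different numbers?

Si6-O2 forms and Si6-N9 breaks, while N9-C1 rises to a double bond and C1-O2 drops to a single bond. The trimethylsilyl group is attached to N9 on the left and to O2 on the right. The propyl chain on C1 and the methyl group on N9 stay where they are drawn. The step drawn here, read from left to right, is a 1,3-shift of a silyl group from nitrogen to oxygen.

Two questions are open. How high is the saddle point between these two structures? How far does that figure move with the kind of energy, the level of theory and the medium?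

For the starting figure, the level is ωB97M-V/def2-TZVP//B3LYP-D3(BJ)/def2-SVP in the gas phase and the energies are given in electronic energy, unless something else is named; a barrier is counted from the reactant at its lowest located minimum. On that footing the calculation gives a 15.5 kcal/mol barrier in electronic energy above the reactant at its lowest located minimum at ωB97M-V/def2-TZVP//B3LYP-D3(BJ)/def2-SVP in the gas phase.

Now the kinds of energy, one at a time. Zero-point energy is the next term, and the step then has a 14.8 kcal/mol barrier in electronic energy with zero-point energy above the reactant at its lowest located minimum at ωB97M-V/def2-TZVP//B3LYP-D3(BJ)/def2-SVP in the gas phase. Enthalpy comes next, with a 14.6 kcal/mol barrier in enthalpy above the reactant at its lowest located minimum at ωB97M-V/def2-TZVP//B3LYP-D3(BJ)/def2-SVP in the gas phase. Free energy in its harmonic form is the following step on this ladder, and the saddle point stands at a 13.5 kcal/mol barrier in free energy (harmonic, 1 atm) above the reactant at its lowest located minimum at ωB97M-V/def2-TZVP//B3LYP-D3(BJ)/def2-SVP in the gas phase.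

The soft vibrations need a treatment of their own. Low modes after Grimme give each vibration an entropy between that of a harmonic oscillator and that of a free rotor, lying nearer the rotor the softer the vibration, while zero-point energy and enthalpy stay harmonic. Treated this way, the step has a 14.4 kcal/mol barrier in free energy (low modes after Grimme, 1 atm) above the reactant at its lowest located minimum at ωB97M-V/def2-TZVP//B3LYP-D3(BJ)/def2-SVP in the gas phase. The standard state is the remaining choice, and with the same treatment of low modes the step has a 14.4 kcal/mol barrier in free energy (low modes after Grimme, 1 M) above the reactant at its lowest located minimum at ωB97M-V/def2-TZVP//B3LYP-D3(BJ)/def2-SVP in the gas phase.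

The geometries can stay fixed while the level of theory changes. Side by side, the barrier in electronic energy above the reactant at its lowest located minimum in the gas phase, always with the saddle point and the minima on both sides as optimised at B3LYP-D3(BJ)/def2-SVP, comes to 17.8 kcal/mol at B3LYP-D3(BJ)/def2-SVP, 15.9 kcal/mol at B3LYP/6-31G(d), 16.9 kcal/mol at B3LYP-D3(BJ)/def2-TZVP, 15.3 kcal/mol at PBE0-D3(BJ)/def2-TZVP and 15.5 kcal/mol at ωB97M-V/def2-TZVP.

The medium comes last. Going from the gas phase to the SMD (solvation model based on density) continuum model of acetonitrile at B3LYP-D3(BJ)/def2-SVP, in electronic energy, moves the barrier, counted from the reactant at its lowest located minimum, by 0.2 kcal/mol, which counts as about the same. Likewise, going from the gas phase to the SMD (solvation model based on density) continuum model of toluene at B3LYP-D3(BJ)/def2-SVP, in electronic energy, moves the barrier, counted from the reactant at its lowest located minimum, by 0.1 kcal/mol, which counts as about the same.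

Where does the step lead? The step has a 4.2 kcal/mol reaction energy in electronic energy between the minima at the two ends of the path at B3LYP-D3(BJ)/def2-SVP in the gas phase. It also has a 2.5 kcal/mol reaction energy in electronic energy between the minima at the two ends of the path at ωB97M-V/def2-TZVP//B3LYP-D3(BJ)/def2-SVP in the gas phase.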